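`C[c:4]1[n:11][n:3][cH:8][n:9][n:2]1.C[Se][CH:10]=[CH2:1]`

Note to self: read the drawing first. In the six-membered ring, C4 carries a methyl group and C8 carries a hydrogen. C4 has N2 and N11 as ring neighbours, and C8 has N3 and N9. On the alkene, C10 carries the methylselanyl group and C1 is the bare methylene end.

The step as drawn: `C[c:4]1[n:11][n:3][cH:8][n:9][n:2]1.C[Se][CH:10]=[CH2:1]>>C[Se][C@H:10]1[C@@:4]2(C)[N:11]=[N:3][C@H:8]([N:9]=[N:2]2)[CH2:1]1`.

The step drawn here, read from left to right, is a Diels-Alder reaction of an azine with an alkene.

Two bonds form, C4-C10 and C8-C1. N2-N9 and N11-N3 rise to double bonds, and C10-C1 drops to a single bond.

What should the climb cost? The forecaster reasoned that the ring has a low-lying unoccupied orbital and that the selenium on the alkene should accelerate the addition. It expected a ring with one methyl group to react less readily than a doubly electron-poor one. The forecaster reasoned that the loss of the ring's delocalised system should work against the step. For the overall energy, the forecaster reasoned that the step would trade two pi bonds for two strong carbon-carbon sigma bonds. It expected the new bicyclic framework to cost some of that back. The adduct should still lie below the starting molecules.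

Convention for the numbers: unless something else is named, an energy here is an electronic energy at ωB97M-V/def2-TZVP on geometries from B3LYP-D3(BJ)/def2-SVP in the gas phase, and a barrier is counted from the separated molecules.

The calculation gives a barrier of 14.7 kcal/mol in electronic energy above the separated molecules at ωB97M-V/def2-TZVP//B3LYP-D3(BJ)/def2-SVP in the gas phase.

The blind forecast of 18.0 kcal/mol for the barrier in electronic energy above the separated molecules at ωB97M-V/def2-TZVP//B3LYP-D3(BJ)/def2-SVP in the gas phase came out 3.3 kcal/mol too high.

Now a ladder of energy kinds on that same saddle point. Zero-point energy is the vibrational energy that a molecule keeps even at absolute zero.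

The first rung is a barrier of 16.6 kcal/mol in electronic energy with zero-point energy above the separated molecules at ωB97M-V/def2-TZVP//B3LYP-D3(BJ)/def2-SVP in the gas phase.

Then comes a barrier of 15.6 kcal/mol in enthalpy above the separated molecules at ωB97M-V/def2-TZVP//B3LYP-D3(BJ)/def2-SVP in the gas phase.

After that the ladder reaches a barrier of 30.8 kcal/mol in free energy (harmonic, 1 atm) above the separated molecules at ωB97M-V/def2-TZVP//B3LYP-D3(BJ)/def2-SVP in the gas phase.

Two refinements remain, the low modes and the standard state.

The first brings a barrier of 30.7 kcal/mol in free energy (low modes after Grimme, 1 atm) above the separated molecules at ωB97M-V/def2-TZVP//B3LYP-D3(BJ)/def2-SVP in the gas phase.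

The second brings a barrier of 28.9 kcal/mol in free energy (harmonic, 1 M) above the separated molecules at ωB97M-V/def2-TZVP//B3LYP-D3(BJ)/def2-SVP in the gas phase.

With both refinements the last rung is a barrier of 28.9 kcal/mol in free energy (low modes after Grimme, 1 M) above the separated molecules at ωB97M-V/def2-TZVP//B3LYP-D3(BJ)/def2-SVP in the gas phase.

Next question: from where is the climb counted? The count can start at a second point.

From there the count brings a barrier of 20.8 kcal/mol in electronic energy above the complex of the two partners at ωB97M-V/def2-TZVP//B3LYP-D3(BJ)/def2-SVP in the gas phase.

The same saddle point also carries a barrier of 24.8 kcal/mol in free energy (harmonic, 1 atm) above the complex of the two partners at ωB97M-V/def2-TZVP//B3LYP-D3(BJ)/def2-SVP in the gas phase.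

With the low modes treated as above, the entry is a barrier of 23.7 kcal/mol in free energy (low modes after Grimme, 1 atm) above the complex of the two partners at ωB97M-V/def2-TZVP//B3LYP-D3(BJ)/def2-SVP in the gas phase.

Counted from the complex of the two partners the barrier in electronic energy at B3LYP-D3(BJ)/def2-SVP in the gas phase is 8.9 kcal/mol higher than counted from the separated molecules. Keep basis-set superposition in mind: with a double-zeta basis, partners that sit close use each other's basis functions, so the complex and the saddle point both come out a few kcal/mol too low relative to the separated molecules.

Where does the step lead? The path ends at the bicyclic adduct, with its two bridges of doubly bonded nitrogens.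

For the two ends of the path there is a reaction energy in electronic energy between the minima at the two ends of the path at ωB97M-V/def2-TZVP//B3LYP-D3(BJ)/def2-SVP in the gas phase that comes to -18.8 kcal/mol.

A second figure for those ends is a reaction energy in electronic energy between the minima at the two ends of the path at B3LYP-D3(BJ)/def2-SVP in the gas phase that comes to -13.4 kcal/mol.

The calculation also has a reaction energy in electronic energy between the separate, relaxed molecules of the two sides at ωB97M-V/def2-TZVP//B3LYP-D3(BJ)/def2-SVP in the gas phase that comes to -24.9 kcal/mol.

The blind forecast of -22.0 kcal/mol for the reaction energy in electronic energy between the separate, relaxed molecules of the two sides at ωB97M-V/def2-TZVP//B3LYP-D3(BJ)/def2-SVP in the gas phase came out 2.9 kcal/mol too high.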